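The forecaster thought at once of the ring. Here is the step, read from left to right, with labels on the reacting atoms: `COC(=O)C[C:2]1=[CH:3][C@H:6](C)[O:4][C:5](=O)[CH2:7]1>>COC(=O)C[C:2](/[CH:3]=[CH:6]/C)=[CH2:7].O=[C:5]=[O:4]`. The step drawn here, read from left to right, is a retro-hetero-Diels-Alder loss of carbon dioxide from a 3,6-dihydro-2-pyranone to a diene.

What do you see on the left? You see a six-membered ring: C2, C3, C6, O4, C5 and C7 in that order, closing back onto C2. C2 and C3 share the ring's double bond. C6 carries a methyl group and is a stereocentre, C5 carries the carbonyl oxygen, and C2 carries a side chain that ends in a methyl ester. On the right you find a diene, `C=C(/C=C/C)CC(=O)OC`, and carbon dioxide, `O=C=O`.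

Which bonds have to change? C7-C5 breaks and C6-O4 breaks. C7-C2 rises to a double bond, C3-C6 rises to a double bond, and O4-C5 rises to a double bond. C2-C3 drops to a single bond.

How high should the climb be? The forecaster reasoned that two ring bonds would be traded for a diene and a very stable small molecule. The forecaster judged that the reorganisation of the ring electrons would set the barrier. And what should the saddle point look like? Both breaking bonds should be stretched well beyond their equilibrium lengths there, and the diene should be largely formed. The forecaster concluded that the transition state would sit on the late side of the path.

Now you can turn to the calculation, and height comes first. The level is PBE0-D3(BJ)/def2-TZVP//B3LYP-D3(BJ)/def2-SVP in the gas phase and the energies are given in electronic energy, unless something else is named; a barrier is counted from the minimum at the reactant end of the path. On the geometries optimised at B3LYP-D3(BJ)/def2-SVP, the saddle point's and those of the minima on both sides, the barrier in electronic energy above the minimum at the reactant end of the path in the gas phase comes to 32.0 kcal/mol at B3LYP-D3(BJ)/def2-SVP, 30.1 kcal/mol at B3LYP-D3(BJ)/def2-TZVP, 41.7 kcal/mol at M06-2X/6-31G(d), 40.0 kcal/mol at ωB97X-D/def2-SVP and 35.9 kcal/mol at PBE0-D3(BJ)/def2-TZVP. The blind forecast of 42.0 kcal/mol for the barrier in electronic energy above the minimum at the reactant end of the path at PBE0-D3(BJ)/def2-TZVP//B3LYP-D3(BJ)/def2-SVP in the gas phase came out 6.1 kcal/mol too high.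

What about the balance of the whole step? The calculation arrives at a reaction energy of 4.1 kcal/mol in electronic energy between the minima at the two ends of the path at PBE0-D3(BJ)/def2-TZVP//B3LYP-D3(BJ)/def2-SVP in the gas phase.

What does a continuum medium do to the climb? Going from the gas phase to a conductor-like polarizable continuum model of acetonitrile at B3LYP-D3(BJ)/def2-SVP, in electronic energy, lowers the barrier, counted from the reactant at its lowest located minimum, by 1.9 kcal/mol. Going from the gas phase to a conductor-like polarizable continuum model of toluene at B3LYP-D3(BJ)/def2-SVP, in electronic energy, moves the barrier, counted from the reactant at its lowest located minimum, by 0.9 kcal/mol, which counts as about the same.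

On to the two bonds that break. You begin with C7-C5 at 1.52 Å at the reactant end of the path. The optimised geometry of the saddle has C7-C5 at 1.73 Å at the transition state. The forecast of 2.25 Å for C7-C5 came out 0.52 Å too long.

Take the other ring bond, with C6-O4 at 1.44 Å at the reactant end of the path. Stretched, it stands with C6-O4 at 2.26 Å at the transition state. The forecast of 2.10 Å for C6-O4 came out 0.16 Å too short.

Lengths alone leave the electrons out, so bond orders and charges come next. The bond orders are of Wiberg's kind, in the IAO basis and the charges are IAO charges, at B3LYP-D3(BJ)/def2-SVP. The two breaking bonds appear as C7-C5 with a bond order of 0.66 at the transition state and C6-O4 with a bond order of 0.23. What about the bonds that gain order? You find C7-C2 with a bond order of 1.24, C3-C6 with a bond order of 1.46 and O4-C5 with a bond order of 1.51. The remaining ring bond is C2-C3 with a bond order of 1.41.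

And the ring oxygen? It runs from -0.34 e on O4 at the reactant end of the path to -0.47 e on O4 at the transition state.

How does the change unfold? Along the path the bonds change in one stage, and along the path C6-O4 changes before C7-C5.

How far have the breaking bonds come? C7-C5 has made 32% of its change in bond order at the transition state, and C6-O4 has made 74% of its change in bond order. On average the two breaking bonds stand at 53% of their change in bond order. The blind forecast that the transition state would be late does not hold: this is a central transition state.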